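Exam question: for this step, what barrier does each level of theory give on the structures of the geometry's own level, and how far does each value lie from that level's value?

At the saddle point of the reaction `Clc1ccc([CH:6]=[N+:3]=[N-:7])cc1.CCOC[C:8]#[CH:2]>>CCOC[C:8]1=[CH:2][C@H:6](c2ccc(Cl)cc2)[N:3]=[N:7]1`, the bonds change in a ring of five atoms: C6, N3, N7, C8 and C2.

As drawn, from left to right, this step is a 1,3-dipolar cycloaddition of a diazo compound to an alkyne.

Read the two sides from the structures. In the diazo compound, C6 carries one hydrogen and the chlorophenyl group and is bound to N3, and N3 is bound to the terminal N7. As drawn, N3 has a positive formal charge and N7 a negative one. In the alkyne, C2 is the terminal carbon with its hydrogen, and C8 carries the ethoxymethyl group. Two bonds form: C6-C2 and N7-C8. C6-N3 drops to a single bond. C2-C8 is triple in the alkyne and double in the product. The product is a neutral ring of five atoms, and the chlorophenyl group stands on C6.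

The saddle point and the minima on both sides were optimised at B3LYP-D3(BJ)/def2-SVP in the gas phase, and every other level is a single point on those geometries. Two questions are open. How high is the barrier at each level? How far does each value lie from the value at the level of the geometry?

Here the level is B3LYP-D3(BJ)/def2-SVP in the gas phase, energies are told in electronic energy and a barrier is measured from the separated molecules, save where something else is named.

On that footing the step has an 11.3 kcal/mol barrier in electronic energy above the separated molecules at B3LYP-D3(BJ)/def2-SVP in the gas phase. The first single point gives a 17.7 kcal/mol barrier in electronic energy above the separated molecules at B3LYP/def2-SVP//B3LYP-D3(BJ)/def2-SVP in the gas phase. The second, with another functional, gives a 14.5 kcal/mol barrier in electronic energy above the separated molecules at ωB97X-D/def2-SVP//B3LYP-D3(BJ)/def2-SVP in the gas phase. The third pairs that functional with another basis set and gives a 15.0 kcal/mol barrier in electronic energy above the separated molecules at ωB97X-D/6-311+G(d,p)//B3LYP-D3(BJ)/def2-SVP in the gas phase.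

Now the reaction energies, in the same order. The level of the geometry has a reaction energy that comes to -50.5 kcal/mol in electronic energy between the separate, relaxed molecules of the two sides at B3LYP-D3(BJ)/def2-SVP in the gas phase. The first single point brings a reaction energy that comes to -43.5 kcal/mol in electronic energy between the separate, relaxed molecules of the two sides at B3LYP/def2-SVP//B3LYP-D3(BJ)/def2-SVP in the gas phase. The second brings a reaction energy that comes to -57.3 kcal/mol in electronic energy between the separate, relaxed molecules of the two sides at ωB97X-D/def2-SVP//B3LYP-D3(BJ)/def2-SVP in the gas phase. The third brings a reaction energy that comes to -54.6 kcal/mol in electronic energy between the separate, relaxed molecules of the two sides at ωB97X-D/6-311+G(d,p)//B3LYP-D3(BJ)/def2-SVP in the gas phase.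

That leaves the shifts in the barrier, again in the same order. The dispersion term stands first: at B3LYP-D3(BJ)/def2-SVP, in electronic energy, the D3(BJ) dispersion term lowers the barrier, counted from the separated molecules, by 6.4 kcal/mol. For the second single point, from B3LYP-D3(BJ)/def2-SVP to ωB97X-D/def2-SVP//B3LYP-D3(BJ)/def2-SVP the barrier, counted from the separated molecules, rises by 3.2 kcal/mol; both barriers are in electronic energy in the gas phase. For the third, from B3LYP-D3(BJ)/def2-SVP to ωB97X-D/6-311+G(d,p)//B3LYP-D3(BJ)/def2-SVP the barrier, counted from the separated molecules, rises by 3.7 kcal/mol; both barriers are in electronic energy in the gas phase.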